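In `C/[C:5](=[S+:7]\[O-:4])c1ccc(Cl)cc1`, C5 carries a methyl group and a 4-chlorophenyl ring and is double-bonded to S7, and S7 carries O4. In `C[C:1]#[C:9]Br`, a triple bond joins C1 and C9; C1 carries a methyl group and C9 a bromine atom. The reaction as drawn is `C/[C:5](c1ccc(Cl)cc1)=[S+:7]\[O-:4].C[C:1]#[C:9]Br>>C[C@@:5]1(c2ccc(Cl)cc2)[S:7][O:4][C:9](Br)=[C:1]1C`. C5-C1 and O4-C9 form, C5-S7 drops to a single bond, C1-C9 drops to a double bond, and the product has a five-membered ring.

What is changed, and where? The second member, `C/[C:5](=[S+:7]\[O-:4])c1c(F)c(F)c(F)c(F)c1F`, has a pentafluorophenyl ring on C5 in place of the 4-chlorophenyl ring. The varied group therefore sits directly on an atom that gains a new bond.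

What should this change do to the barrier? The forecaster pictured C5 as the electrophilic end of the dipole. It reasoned that an aryl group pulling electron density out of C5 would ease the approach of the alkyne. The forecaster judged that five fluorines would do this more strongly than one para chlorine. The forecaster reasoned as well that the two ortho fluorines would twist the ring in the reactant and that less conjugation would then be lost at C5. The forecaster expected the pentafluorophenyl member to have the lower barrier and guessed the size of the gap.

Now the barriers. What follows is electronic energy at ωB97M-V/def2-TZVP on geometries from B3LYP-D3(BJ)/def2-SVP in the gas phase wherever nothing else is named, with each barrier counted from the separated molecules. The blind forecast that the pentafluorophenyl member would have the lower barrier does not hold: the barrier in electronic energy above the separated molecules at ωB97M-V/def2-TZVP//B3LYP-D3(BJ)/def2-SVP in the gas phase for the 4-chlorophenyl member, 23.3 kcal/mol, is lower than that for the pentafluorophenyl member, 25.9 kcal/mol. The blind forecast of 2.0 kcal/mol for the gap by which the pentafluorophenyl member would lie below the other, both barriers taken in electronic energy above the separated molecules at ωB97M-V/def2-TZVP//B3LYP-D3(BJ)/def2-SVP in the gas phase, came out 4.6 kcal/mol too large.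

What does the change on C5 do, from one member to the other? In the calculation, the barrier in electronic energy above the separated molecules at ωB97M-V/def2-TZVP//B3LYP-D3(BJ)/def2-SVP in the gas phase of the 4-chlorophenyl member lies 2.6 kcal/mol below that of the pentafluorophenyl member.

What do the two transition states look like? The varied group sits on C5, and the bond to ask about is C5-C1, then O4-C9. Bond orders are Wiberg bond orders in the IAO basis, at B3LYP-D3(BJ)/def2-SVP. The two members are about the same in the C5-C1 distance, the O4-C9 distance, the mean share of their change in bond order that the two forming bonds have made and the synchronicity, all at the transition state. On the position along the path, the transition state is early in both members.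

Where does the step end? Once the ring has closed, the reaction energy in electronic energy between the separate, relaxed molecules of the two sides at ωB97M-V/def2-TZVP//B3LYP-D3(BJ)/def2-SVP in the gas phase for the pentafluorophenyl member, -49.4 kcal/mol, is higher than that for the 4-chlorophenyl member, -50.8 kcal/mol.

How far does the effect hang on the method? The barrier in electronic energy above the separated molecules at B3LYP-D3(BJ)/def2-SVP in the gas phase for the 4-chlorophenyl member, 13.9 kcal/mol, is lower than that for the pentafluorophenyl member, 15.7 kcal/mol.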